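I start with the groups that sit at the reacting atoms in `C[C:1]#[N+:2][S-:5].CC(C)(C)[C:4]#[CH:6]>>CC(C)(C)[c:4]1[s:5][n:2][c:1](C)[cH:6]1`. On the left stands the nitrile sulfide `C[C:1]#[N+:2][S-:5]`, a chain running from C1 through N2 to S5. A methyl group sits on C1. N2 carries a formal plus charge and has nothing on it but its two chain neighbours. S5 ends the chain, carries a formal minus charge and bears no group. Beside it stands the alkyne `[CH:6]#[C:4]C(C)(C)C`. Its carbon C4 bears a tert-butyl group, whose central carbon is attached directly to C4 and carries three methyl groups. Its other carbon, C6, is the terminal one and bears a single hydrogen. So the two alkyne carbons present very different ends to the partner: a hydrogen at one, a tert-butyl group at the other.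

As drawn, from left to right, this step is a 1,3-dipolar cycloaddition of a nitrile sulfide to an alkyne.

Now the account of the bonds. Two bonds form in this step. C1-C6 forms between the carbon that bears the methyl group and the terminal alkyne carbon. S5-C4 forms between the end of the chain and the alkyne carbon that bears the tert-butyl group. No bond breaks outright, as every pair of atoms joined on the left stays joined on the right. C1-N2 is drawn as a triple bond in the nitrile sulfide and as a ring bond in the product. C6-C4 is drawn as the alkyne's triple bond and also ends up as a ring bond. The formal charges on N2 and S5 are gone from the product drawing.

The product `C[c:1]1[cH:6][c:4](C(C)(C)C)[s:5][n:2]1` is an isothiazole, with a five-membered ring made of C1, N2, S5, C4 and C6. Around that ring, the methyl group stays on C1, beside N2. The tert-butyl group stays on C4, beside S5. C6 keeps its hydrogen and stands between C1 and C4.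

How far a bond has come means the share that it has made of its change in Wiberg bond order between the path's two ends; energies are electronic, at B3LYP-D3(BJ)/def2-SVP, in the gas phase, counted from the complex of the two partners. This step's barrier is 13.1 kcal/mol and its reaction energy -73.7 kcal/mol. The saddle point has C1-C6 at 2.23 Å (bond order 0.25) and S5-C4 at 2.99 Å (bond order 0.18). There the two forming bonds have come 18% of their way on the mean; in its class, 205 steps computed alike, the median is 18% and eight of ten lie between 16% and 20%: this step lies inside that span. Halved at the median of their reaction energies, -75.4 kcal/mol, these steps show a median of 17% at the saddle points of the more downhill half and of 19% in the other half: in this class the bonds have come less far at the saddle points of the more downhill steps; this step is of the less downhill half. Over 87 classes computed alike the classes' saddle points lie at a median of 27% in the most downhill third of the classes, by their median reaction energies (-107.9 kcal/mol to -31.5 kcal/mol), of 39% in the middle third and of 51% in the third at the uphill end (-9.5 kcal/mol to +39.7 kcal/mol); this step's class, at -75.4 kcal/mol, stands in the first third; for related steps textbooks know this direction, the more downhill the earlier the saddle point, as the Hammond postulate. In this step's class the bonds have come within 2 points of the class's median in eight of ten or more of the steps: so much to allow for on a next step of the class; less far the more downhill that next step is.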